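Which bonds have to be made and broken in `C[CH:6]=[CH2:1].CC[CH:5]([OH:9])[CH2:7]O>>C[CH:6]([CH3:1])[CH2:7]O.CC[CH:5]=[O:9]`? Its class: steps of two public data sets, computed anew, in which bonds between the same elements form, break and change their order in the same pattern. Two bonds form, C1-H9 and C6-C7, and two break, O9-H9 and C5-C7. What are the two molecules you start from? One is propene, a three-carbon alkene whose double bond joins C6 to C1. C1 is the terminal methylene carbon and bears two hydrogens, while C6 bears one hydrogen and the methyl group. The other is a four-carbon diol, with its two hydroxyl groups on neighbouring carbons. Which of its atoms take part? C5 is a secondary carbon: it bears an ethyl group, one hydrogen, O9 and C7. O9 is the oxygen of the hydroxyl group on C5, and H9 is the hydrogen on that oxygen. C7 is a methylene carbon, and it carries the second hydroxyl group, whose oxygen bears no label. What becomes of the two multiple-bond positions? C6-C1 drops to a single bond, and C5-O9 rises to a double bond. Now trace the reacting atoms round in order: C1, C6, C7, C5, O9, H9, and back to C1. At the saddle point these reacting atoms form a ring of six atoms. And what do you have at the end? Two molecules again. One is isobutanol, where the new C6-C7 bond links the hydroxymethyl carbon to C6, and C6 now bears two methyl groups and one hydrogen. The other is propanal, where C5 bears the ethyl group, one hydrogen and the aldehyde oxygen O9. Both barriers are electronic energies in the gas phase, counted from the separated molecules, on geometries from B3LYP-D3(BJ)/def2-SVP. This step's barrier is 84.8 kcal/mol at M06-2X/def2-TZVP and 84.0 kcal/mol at ωB97M-V/def2-TZVP: it moves by -0.8 kcal/mol. Over 68 steps of the class, computed alike, that change has a median of -0.3 kcal/mol; its middle eight tenths run from -1.1 kcal/mol to +1.4 kcal/mol: this step lies inside that span. A small median move, -0.3 kcal/mol: what counts on a next step of this class computed alike is the allowance, 1.7 kcal/mol around the barrier at M06-2X/def2-TZVP with the median added: it held in eight of ten or more of these steps. This step's own sum, 84.5 kcal/mol, misses its barrier at ωB97M-V/def2-TZVP by 0.5 kcal/mol: within the allowance; with nothing added the two barriers lie 0.8 kcal/mol apart; this step is itself among the 68 steps counted.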